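Let us start with what the drawing gives us: `Fc1ccccc1[C:7]#[N+:8][S-:9].CO[C:6]#[C:2]C>>CO[c:6]1[s:9][n:8][c:7](-c2ccccc2F)[c:2]1C`. On the left partner, C7 carries a phenyl ring with a fluorine on the ring carbon next to the one bound to C7. C7 is triply bonded to N8, and N8 carries S9 at the end of the chain. N8 has a formal positive charge and S9 a formal negative one. On the alkyne, C6 carries a methoxy group through its oxygen, and C2 carries a methyl group.

As drawn, from left to right, this step is a 1,3-dipolar cycloaddition of a nitrile sulfide to an alkyne.

Now we read the bonds off the board. Two bonds form: C7-C2 and S9-C6. The two ends of the chain, C7 and S9, are the atoms that take the new bonds, and N8 in the middle takes none. The drawing pairs the methyl-bearing C2 with C7 and the methoxy-bearing C6 with S9. The product as drawn holds a five-membered ring, with the fluorinated phenyl ring, the methoxy group and the methyl group as its substituents. Nothing leaves: every atom of both partners stands in the product, and the formal charges are gone from the drawing. C7-N8 and C2-C6, each triple as drawn on the left, both stand inside the ring on the right.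

We now need our conventions on the board. Unless something else is named, an energy here is an electronic energy at B3LYP-D3(BJ)/def2-SVP in the gas phase, and a barrier is counted from the complex of the two partners. Also, bond orders are Wiberg bond orders in the IAO basis.

We put one finger on C7 and C2, and another on S9 and C6. 3% into the stretch of the path in which the bonds change, the electronic energy at B3LYP-D3(BJ)/def2-SVP in the gas phase stands at 15.6 kcal/mol above the complex of the two partners; C7-C2 is 2.72 Å long (bond order 0.05), S9-C6 is 2.79 Å long (0.09).

How high is the top of the climb? The calculation gives a 19.2 kcal/mol barrier in electronic energy above the complex of the two partners at B3LYP-D3(BJ)/def2-SVP in the gas phase. Beside it stands a 20.5 kcal/mol barrier in electronic energy above the complex of the two partners at ωB97M-V/def2-TZVP//B3LYP-D3(BJ)/def2-SVP in the gas phase.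

Where on the path does that top lie? The transition state lies at 24% of the stretch of the path in which the bonds change.

Is this transition state early or late? Judged by how far the bond changes have come, the transition state is early. Along the path the bonds change in one stage.

We keep our fingers on the same four atoms, C7 and C2, S9 and C6, and move along the path. 51% into the stretch of the path in which the bonds change, the electronic energy at B3LYP-D3(BJ)/def2-SVP in the gas phase stands at 5.1 kcal/mol above the complex of the two partners; C7-C2 is 2.02 Å long (bond order 0.63), S9-C6 is 2.36 Å long (0.61).

At 51% of that stretch the path is not yet at its end: the energy there lies 78.0 kcal/mol above the minimum at the product end of the path. This step has a reaction energy in electronic energy between the minima at the two ends of the path at B3LYP-D3(BJ)/def2-SVP in the gas phase that comes to -72.9 kcal/mol. B3LYP-D3(BJ)/def2-SVP puts this step's reaction energy too high: on the same geometries ωB97M-V/def2-TZVP gives -82.9 kcal/mol.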